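Which of four routes from one diene and one imine to a six-membered ring has the lowest barrier?

The diene is `FC(F)(F)[C:4]([CH:6]=[CH2:2])=[CH2:5]`. Its two end carbons are C5 and C2, and the trifluoromethyl group stands on C4, an inner carbon bonded to both C5 and C6. The imine is `CC/[CH:9]=[N:3]/C`. C9 carries the ethyl group, N3 carries a methyl group, and those two atoms share the double bond. One route, drawn whole, is `FC(F)(F)[C:4]([CH:6]=[CH2:2])=[CH2:5].CC/[CH:9]=[N:3]/C>>CC[C@@H:9]1[CH2:5][C:4](C(F)(F)F)=[CH:6][CH2:2][N:3]1C`.

Look at what the two molecules offer each other. The diene has two ends and the imine has two ends, and they can meet in two ways. If C9 joins C5 and N3 joins C2, then C5-C9 and C2-N3 are the new bonds. Walking round the ring gives N3, C9, C5, C4, C6, C2, and the product is `CC[C@@H:9]1[CH2:5][C:4](C(F)(F)F)=[CH:6][CH2:2][N:3]1C`. The carbon with the trifluoromethyl group lies two bonds from C9, and this is the meta pair. If C9 joins C2 and N3 joins C5, then C2-C9 and C5-N3 are the new bonds. The walk now gives N3, C9, C2, C6, C4, C5, with C4 straight across the ring from C9, and this is the para pair. Its product is drawn as `CC[C@@H]1CC=C(C(F)(F)F)CN1C` for the endo form and `CC[C@H]1CC=C(C(F)(F)F)CN1C` for the exo form. These two drawings are mirror images, and each of the two routes gives both.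

Both ways make one new carbon-carbon bond and one new carbon-nitrogen bond. In both, C4-C6 rises to a double bond, C5-C4 and C6-C2 drop to single bonds, and C9-N3 drops to a single bond. The trifluoromethyl group therefore ends up on a ring alkene carbon whichever way the partners meet. The ethyl, methyl and trifluoromethyl groups simply ride along.

Each pair then comes in an endo and an exo form, named by the ethyl group. That makes four routes with one set of starting molecules: exo meta, endo para, endo meta and exo para. In all four, the reacting atoms form a ring of six atoms at the transition state.

So the questions are plain ones. How far have the new bonds come at each transition state? How high is each barrier? Do the two new bonds grow evenly, and if one has come further, which one?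

To judge how far a bond has come, the bond orders are of Wiberg's kind, in the IAO basis, at B3LYP-D3(BJ)/def2-SVP.

Start on the meta side, where the optimised structure has C5-C9 at 2.55 Å and C2-N3 at 1.89 Å at the transition state of the exo meta path. Here the two forming bonds have made 36% of their change in bond order on average. Crossing to the para side, the calculation has C2-C9 at 2.49 Å and C5-N3 at 1.89 Å at the transition state of the endo para path. Here the two forming bonds have made 38% of their change in bond order on average. Back on the meta side, the other form has C5-C9 at 2.25 Å and C2-N3 at 2.03 Å at the transition state of the endo meta path. Here the two forming bonds have made 39% of their change in bond order on average. The remaining route comes with C2-C9 at 2.74 Å and C5-N3 at 1.85 Å at the transition state of the exo para path. Here the two forming bonds have made 34% of their change in bond order on average.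

Now the heights of the four passes. Energies are given in electronic energy at ωB97M-V/def2-TZVP//B3LYP-D3(BJ)/def2-SVP in the gas phase and a barrier is counted from the separated molecules, unless something else is named. For these four routes, in rising order of the barrier in electronic energy above the separated molecules at ωB97M-V/def2-TZVP//B3LYP-D3(BJ)/def2-SVP in the gas phase: the exo para path, 18.8 kcal/mol; the exo meta path, 21.6 kcal/mol; the endo para path, 22.8 kcal/mol; the endo meta path, 24.6 kcal/mol.

Put the two exo forms side by side, one from each pair: the barrier in electronic energy above the separated molecules at ωB97M-V/def2-TZVP//B3LYP-D3(BJ)/def2-SVP in the gas phase of the exo meta path lies 2.8 kcal/mol above that of the exo para path. The exo para path is favoured over the exo meta path, of the paths computed. Now hold the para pair against each other: the barrier in electronic energy above the separated molecules at ωB97M-V/def2-TZVP//B3LYP-D3(BJ)/def2-SVP in the gas phase of the endo para path lies 4.0 kcal/mol above that of the exo para path. Two routes differ in both name and ring pattern, and for these the barrier in electronic energy above the separated molecules at ωB97M-V/def2-TZVP//B3LYP-D3(BJ)/def2-SVP in the gas phase of the exo para path lies 5.8 kcal/mol below that of the endo meta path.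

Do the ring products themselves set the routes apart? In rising order of the reaction energy in electronic energy between the separate, relaxed molecules of the two sides at ωB97M-V/def2-TZVP//B3LYP-D3(BJ)/def2-SVP in the gas phase: the endo meta path, -36.0 kcal/mol, and the exo meta path, -36.0 kcal/mol, and the endo para path, -35.7 kcal/mol, and the exo para path, -35.7 kcal/mol, about the same.

That leaves the transition states. How evenly are the two new bonds being made on each route? In rising order of the synchronicity at the transition state: the exo para path, 0.47; the exo meta path, 0.63, and the endo para path, 0.64, about the same; the endo meta path, 0.90.

Which bond has come further, route by route? On the meta side, at the transition state of the exo meta path, C2-N3 is further along than C5-C9. On the para side, C5-N3 is further along than C2-C9 at the transition state of the endo para path, and at the transition state of the exo para path, C5-N3 is further along than C2-C9.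

And where along the way do these structures stand? In the calculation, the transition state is early in all four paths.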